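Consider the rearrangement `C=[C:3]([C:2](N)=O)/[CH:8]=[CH:6]/O>>C=[C:3]=[CH:8][C@H:6](O)[C:2](N)=O`. How high is the barrier of this step, and how long are C2-C6 and C2-C3 at the transition state? The convention for the answer is this: barriers are counted from the minimum at the reactant end of the path; unless something else is named they are given in electronic energy, in the gas phase, at M06-2X/def2-TZVP//B3LYP-D3(BJ)/def2-SVP.

In the reactant the amide carbon C2 is attached to C3, which also carries a terminal methylene group and the enol arm C8, C6. In the product C2 sits on C6, the carbon that bears the hydroxyl group, and C3 has become the middle carbon of an allene. The drawn structures therefore require that C2-C6 forms and C2-C3 breaks, while C3-C8 rises to a double bond and C6-C8 drops to a single bond. The amide group migrates along the chain from C3 to C6, and the reacting atoms C2, C3, C8 and C6 close a ring of four atoms at the saddle point.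

Is the migration a single event or does it pause on the way? In the calculation, along the path the bonds change in one stage. How closely is the migrating carbon held by its two partners at the saddle point? The optimised structure has C2-C6 at 1.96 Å and C2-C3 at 2.04 Å at the transition state. What do these distances mean for the bonding? Here charges are IAO charges and bond orders are Wiberg bond orders in the IAO basis, at B3LYP-D3(BJ)/def2-SVP. The analysis assigns a C2-C6 bond order of 0.42 at the transition state and a C2-C3 bond order of 0.38. What does the passage through this ring cost? The computed climb is a 99.4 kcal/mol barrier in electronic energy above the minimum at the reactant end of the path at M06-2X/def2-TZVP//B3LYP-D3(BJ)/def2-SVP in the gas phase.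

The answer: a barrier of 99.4 kcal/mol in electronic energy above the minimum at the reactant end of the path at M06-2X/def2-TZVP//B3LYP-D3(BJ)/def2-SVP in the gas phase; C2-C6 at 1.96 Å and C2-C3 at 2.04 Å at the transition state.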